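Two molecules stand at the start: an aryl azide, with a trifluoromethyl group opposite the azide on the benzene ring, and methyl vinyl ether. The whole reaction, with labels on the reacting atoms, is `FC(F)(F)c1ccc([N:9]=[N+:7]=[N-:2])cc1.CO[CH:8]=[CH2:5]>>CO[C@H:8]1[N:2]=[N:7][N:9](c2ccc(C(F)(F)F)cc2)[CH2:5]1`.

What can be read from the drawing alone? In the azide, N9 is the nitrogen bonded to the ring, N7 is the central nitrogen with the formal positive charge, and N2 is the terminal nitrogen with the formal negative charge. In the ether, C8 carries the methoxy group and C5 is the methylene end. The product is a ring of five atoms. N9-C5 forms and N2-C8 forms, while C5-C8 and N9-N7 each drop to a single bond. The aryl group stays on N9 and the methoxy group stays on C8.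

A sceptic asks what the starting point of the path actually is. The answer matters for every value quoted there: at the reactant end of the path the two partners lie side by side in one complex.

Next, how strong is each changing bond at the three places along the path?

Bond by bond, the Wiberg order (IAO basis, at B3LYP-D3(BJ)/def2-SVP) at the reactant end of the path, then at the transition state, then at the product end: N9-C5 0.00, 0.34, 0.97; N2-C8 0.00, 0.34, 0.96; N9-N7 1.50, 1.37, 1.16; C5-C8 1.88, 1.48, 0.98; N2-N7 2.32, 2.06, 1.79.

Which of the two new bonds, the one at the aryl-bearing nitrogen or the one at the methoxy-bearing carbon, has come further at the saddle point? On that question, the bonds that form or break have come about equally far at the transition state: between 35% and 36% of their change in bond order. Is there a single measure for this evenness? There is, and the synchronicity at the transition state is 0.99: it is counted only over the bonds that form or break (N9-C5 and N2-C8), not over those that only change their order, and 1 would mean that all of them have gone through the same share of their change in bond order.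

Bond orders say nothing about where the charge sits. What has to be known is the charge on each of the five reacting atoms at the same three places.

Atom by atom, the IAO charge, at B3LYP-D3(BJ)/def2-SVP, in e at the reactant end of the path, then at the transition state, then at the product end: N9 -0.25, -0.16, -0.05; N7 0.34, 0.17, -0.01; N2 -0.17, -0.19, -0.21; C5 -0.37, -0.27, -0.18; C8 0.06, 0.07, 0.16.

Which atom changes by the greatest amount on the way up? The calculation finds that among the labelled atoms N7 has become more negative by 0.17 e on the way to the transition state, more than any other. That atom is the central nitrogen of the azide, flanked by N9 and N2, and it is bonded to neither carbon of the ether in the product. How much of the whole redistribution is already finished at the top? Counted over the five atoms, about half of the shift in charge on the labelled atoms is done by the transition state.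

One question is left: how high is the saddle point? The computed answer is a barrier in electronic energy above the separated molecules at ωB97M-V/def2-TZVP//B3LYP-D3(BJ)/def2-SVP in the gas phase that comes to 23.6 kcal/mol.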